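Start with the drawing: `C[Si](C)(C)O[C:3]([CH2:9][SiH:5](C)C)=[O:6]>>C[Si](C)(C)O[C:3](=[CH2:9])[O:6][SiH:5](C)C`. On the left, the methylene carbon C9 stands between the carbonyl carbon C3 and the silicon Si5, and Si5 carries two methyl groups and one hydrogen. C3 holds the carbonyl oxygen O6 and a second oxygen that bears a trimethylsilyl group. On the right, Si5 is bonded to O6 and C9 is a terminal methylene carbon on a double bond.

The step drawn here, read from left to right, is a 1,3-shift of a silyl group from carbon to oxygen. Si5-O6 forms and Si5-C9 breaks, while C9-C3 rises to a double bond and C3-O6 drops to a single bond.

What should this swap cost? The forecaster reasoned that silicon would strongly prefer oxygen over carbon. It expected the new silicon-oxygen bond to be considerably stronger than the old silicon-carbon bond. It argued that the carbonyl double bond would be traded for a weaker carbon-carbon double bond. The forecaster expected donation from two oxygen lone pairs into the alkene to recover part of this. It concluded that the step should release energy on balance.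

How hard should the passage be? The forecaster pictured Si5 bridging C9 and O6 with five substituents on silicon. It expected the bond to C9 to stretch substantially before O6 could engage silicon. It reasoned that the hydrogen on Si5 would keep silicon small and accessible. The forecaster assumed that the trimethylsilyl group would be too remote to interfere. It judged that the shift would be slow.

Now to the energies. Unless something else is named, an energy here is an electronic energy at ωB97M-V/def2-TZVP on geometries from B3LYP-D3(BJ)/def2-SVP in the gas phase, and a barrier is counted from the reactant at its lowest located minimum. The calculation arrives at a barrier in electronic energy above the reactant at its lowest located minimum at ωB97M-V/def2-TZVP//B3LYP-D3(BJ)/def2-SVP in the gas phase that comes to 34.5 kcal/mol. The blind forecast of 32.0 kcal/mol for the barrier in electronic energy above the reactant at its lowest located minimum at ωB97M-V/def2-TZVP//B3LYP-D3(BJ)/def2-SVP in the gas phase was 2.5 kcal/mol too low.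

How much does that figure depend on the method? The barrier in electronic energy above the reactant at its lowest located minimum in the gas phase, always with the saddle point and the minima on both sides as optimised at B3LYP-D3(BJ)/def2-SVP, comes to 38.3 kcal/mol at B3LYP-D3(BJ)/def2-SVP, 37.7 kcal/mol at B3LYP/6-31G(d), 38.0 kcal/mol at B3LYP-D3(BJ)/6-31G(d), 37.5 kcal/mol at ωB97X-D/def2-TZVP and 34.5 kcal/mol at ωB97M-V/def2-TZVP. Each of the next three comparisons starts from the level that supplied the geometries. On the first of them, in electronic energy in the gas phase, the change from B3LYP-D3(BJ)/def2-SVP to B3LYP/6-31G(d)//B3LYP-D3(BJ)/def2-SVP moves the barrier, counted from the reactant at its lowest located minimum, by 0.6 kcal/mol, which counts as about the same. Likewise, in electronic energy in the gas phase, the change from B3LYP-D3(BJ)/def2-SVP to B3LYP-D3(BJ)/6-31G(d)//B3LYP-D3(BJ)/def2-SVP moves the barrier, counted from the reactant at its lowest located minimum, by 0.3 kcal/mol, which counts as about the same. Last of the three, in electronic energy in the gas phase, the change from B3LYP-D3(BJ)/def2-SVP to ωB97X-D/def2-TZVP//B3LYP-D3(BJ)/def2-SVP moves the barrier, counted from the reactant at its lowest located minimum, by 0.8 kcal/mol, which counts as about the same.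

Where does the step lead? The path carries a reaction energy in electronic energy between the minima at the two ends of the path at B3LYP-D3(BJ)/def2-SVP in the gas phase that comes to 6.4 kcal/mol. The step ends with a reaction energy in electronic energy between the minima at the two ends of the path at ωB97M-V/def2-TZVP//B3LYP-D3(BJ)/def2-SVP in the gas phase that comes to 4.2 kcal/mol. The two sides show a reaction energy in electronic energy between the separate, relaxed molecules of the two sides at ωB97M-V/def2-TZVP//B3LYP-D3(BJ)/def2-SVP in the gas phase that comes to 4.3 kcal/mol. The blind forecast of -9.0 kcal/mol for the reaction energy in electronic energy between the separate, relaxed molecules of the two sides at ωB97M-V/def2-TZVP//B3LYP-D3(BJ)/def2-SVP in the gas phase was 13.3 kcal/mol too low.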